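Across this step every bond stays in place, and both ends carry the same drawing: `[CH2:6]1[CH2:3][O:4][CH2:7][CH2:2][CH:5]1[C@H:1](C(=O)Nc1cccnc1)NC(=O)Nc1ccc(Br)cc1`. What happens here is a tetrahydropyran ring passing out of its chair. The ring runs C6-C3-O4-C7-C2-C5, with O4 as its sole oxygen, methylene carbons at C2, C3, C6 and C7, and a methine carbon at C5. C5 carries the only ring substituent, the stereocentre C1. On C1 sit a urea nitrogen leading to a bromophenyl ring and an amide carbonyl leading through nitrogen to a pyridine ring, and both aromatic rings reach the saturated ring only through C1. The source of energies and geometries is a neural network potential, OrbMol v2. The drawing leaves several questions open. Which shapes do the two minima take? Where does C1 stand on C5 at the start? How does the ring pucker along the path? What energy does the passage demand? The ring begins as a chair and ends as a twist-boat. In the chair, C1 on C5 is equatorial. The potential was built to copy ωB97M-V with def2-TZVPD. The total pucker of the ring is 0.57 Å in the chair, 0.60 Å at the saddle point and 0.79 Å in the twist-boat. Energies are gas-phase electronic energy, measured from the first minimum. The path from the chair crosses a saddle point 10.4 kcal/mol above the start. One initial conformer underlies the barrier. The second minimum sits 4.8 kcal/mol above the first, which leaves 5.6 kcal/mol for the reverse step. Other ways out of this chair, and the other chair, were not computed.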